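Which groups sit on or next to the reacting atoms in `C[SiH:8](C)[O:5]/[CH:7]=[CH:3]\[CH:1]=[N:6]\c1ccc(Br)cc1>>C[SiH:8](C)[N:6](c1ccc(Br)cc1)/[CH:1]=[CH:3]\[CH:7]=[O:5]`? Si8 carries two methyl groups and one hydrogen, and its link to the rest of the molecule runs to O5. N6 bears a para-bromophenyl ring and stands in a double bond to C1.

As drawn, from left to right, this step is a 1,5-shift of a silyl group from oxygen to nitrogen.

What is the molecule on the left? The reactant `C[SiH:8](C)[O:5]/[CH:7]=[CH:3]\[CH:1]=[N:6]\c1ccc(Br)cc1` is an open-chain imine with a silyl ether at its other end. Five atoms stand in a row between the two ends of the shift: O5, C7, C3, C1, N6. O5 and C1 stand cis across the carbon-carbon double bond.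

And the molecule on the right? The product `C[SiH:8](C)[N:6](/[CH:1]=[CH:3]\[CH:7]=[O:5])c1ccc(Br)cc1` is an isomer of the reactant, an aldehyde at one end of the chain and a silylated amine nitrogen at the other. N6 and C7 stand cis across its carbon-carbon double bond.

Which bonds are new, and which are gone? N6-Si8 is the new bond on the product side, and O5-Si8 is lost.

What becomes of the chain between these two atoms? C7-O5 rises to a double bond, and so does C1-C3. N6-C1 drops to a single bond, and so does C3-C7.

In this class one molecule becomes another; the geometries, the harmonic frequencies and the energies all come from one level, B3LYP-D3(BJ)/def2-SVP in the gas phase; for both reaction energies the reactant side's energy is taken off the product side's: a difference between the reactant and the product, each at its lowest located minimum.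

The electronic reaction energy of this step, 2.3 kcal/mol, becomes 2.7 kcal/mol with zero-point energy: the correction amounts to +0.4 kcal/mol.

Zero-point energy is what vibrations hold even at absolute zero; the number of molecules stays the same, so no free motion is traded for vibration: the correction comes from vibrations that have grown stiffer or softer.

Whatever the class, over 14,077 computed steps in which one molecule becomes another, the largest with 26 non-hydrogen atoms, the median correction is 0.0 kcal/mol, four in five from -0.9 kcal/mol to +1.8 kcal/mol; a step of an unknown class can go by its electronic reaction energy alone, give or take 1.8 kcal/mol.

Within the class, over 66 counted steps, the correction has its median at +0.7 kcal/mol; +0.3 kcal/mol to +1.0 kcal/mol holds four of five; this step's own correction lies inside that range.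

With the class known, add 0.7 kcal/mol to a further step's electronic reaction energy to get the one with zero-point energy, with a margin of 0.4 kcal/mol, as far as that range reaches from the median; the margins told here describe the correction's spread, not the reaction energy's accuracy.

Worked on this step, the rule by the count of molecules keeps 2.3 kcal/mol; computed: 2.7 kcal/mol; 0.4 kcal/mol apart, inside the count's margin of 1.8 kcal/mol.

The class's rule on this step: 2.3 kcal/mol plus 0.7 kcal/mol gives 3.0 kcal/mol, 0.3 kcal/mol from the computed 2.7 kcal/mol, inside the class's margin of 0.4 kcal/mol; here the class's rule comes nearer.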